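`O=c1o[cH:3][cH:7][c:4](-c2ccccc2)[cH:8]1.[CH:2]#[CH:6]>>O=C1O[C@@H:3]2[CH:7]=[C:4](c3ccccc3)[C@H:8]1[CH:2]=[CH:6]2`

`O=c1o[cH:3][cH:7][c:4](-c2ccccc2)[cH:8]1.Cl[C:6]#[CH:2]>>O=C1O[C@@H:3]2[CH:7]=[C:4](c3ccccc3)[C@H:8]1[CH:2]=[C:6]2Cl`

One class holds both reactions shown: taken from left to right as drawn, either one is a Diels-Alder reaction of a 2-pyrone with an alkyne.

The hydrogen member and the chloro member start from the same six-membered lactone ring, which carries one phenyl group. In that ring the ring oxygen is bonded to C3, the carbonyl carbon is bonded to C8, and the phenyl group stands on C4. The second molecule on the left-hand side is an alkyne with the carbons C2 and C6: ethyne in the hydrogen member, chloroethyne in the chloro member. Each right-hand side is one bicyclic molecule. In it C3 and C8 are bridgeheads, linked by three bridges: the ring oxygen with the carbonyl carbon, then C7 with C4, then C6 with C2. The right-hand side has two bonds that the left-hand side lacks: C8-C2 and C3-C6 form. No link between two atoms is gone from the drawing; the change in the existing bonds is one of order. C8-C4 and C7-C3 each drop to a single bond, C4-C7 rises to a double bond, and the C2-C6 triple bond becomes a double bond. The one group that is changed stands on C6: a hydrogen atom in the hydrogen member, a chlorine atom in the chloro member. On the left-hand side C6 is an alkyne carbon bonded to C2; on the right-hand side it is an alkene carbon bonded to C2 and C3. On each side the group sits directly on an atom whose bonds change.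

Which member has the lower, that is the more negative, reaction energy is said only for differences above 1.0 kcal/mol; for both members the reaction energy is taken between the separate, relaxed molecules of the two sides, right-hand side less left-hand side; structures are not part of the comparison: reactants and products are those of B3LYP-D3(BJ)/def2-SVP, and so are the harmonic frequencies; the four reaction energies are computed at B3LYP-D3(BJ)/def2-SVP for the gas phase; in the free energies the temperature is 298.15 K and each molecule is an ideal gas at 1 atm; two molecules end as one in both reactions: translation and rotation are given up for vibration, a loss of entropy that the free energy counts and the electronic energy does not.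

The reaction energies in electronic energy are -39.1 kcal/mol (the hydrogen member) and -44.0 kcal/mol (the chloro member); the difference comes to 4.9 kcal/mol, and the lower value belongs to the chloro member.

The hydrogen member has a reaction energy of -23.0 kcal/mol in free energy, the chloro member one of -27.9 kcal/mol: a difference of 4.9 kcal/mol, and the chloro member lies lower.

The difference, the chloro member's reaction energy less the hydrogen member's, is itself a reaction energy: that of a formal exchange, the chloro member's reaction run forwards and the hydrogen member's run backwards.

On going from electronic energy to free energy the reaction energy of the hydrogen member shifts by +16.1 kcal/mol, the one of the chloro member by +16.1 kcal/mol; the difference is -4.9 kcal/mol both times: unchanged to the tenth.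

Within the class (533 counted pairs from 315 reactions), a pair's difference changes by a median of 0.6 kcal/mol, against 17.9 kcal/mol for a reaction energy alone, both as sizes; in eight pairs out of ten the change is 1.9 kcal/mol or less; a lower member can be named in electronic energy in 414 pairs: in free energy the same member is lower in 359, the other in 2, and the call is too close in 53; that count includes this pair.

If the pair is a new one of this class, the difference in free energy can be put equal to the one in electronic energy, a rule that is off by 1.9 kcal/mol or less eight times out of ten; the lower member stays the lower in 359 of 414 pairs that can be ranked; one reaction energy alone shifts by 17.9 kcal/mol in the median, at least double the 0.6 kcal/mol of a difference; the accuracy of the harmonic treatment is not what these counts test.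

In this pair the difference is the same to the tenth at both settings, within the rule's 1.9 kcal/mol; and the chloro member keeps the lower reaction energy from electronic energy to free energy.

How often such an estimate holds was counted on some computed cases of the class; for further cases it may hold less often.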